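`CCC[N-:2]/[N+:5](C)=[N:1]/C.FC(F)(F)[C:9]#[CH:4]`

How far along its path does the saddle point of this step lie, and where does that stand among the steps of its class?

The ring of atoms in which the bonds change consists of N1, N5, N2, C9 and C4, five atoms at the saddle point of the reaction `CCC[N-:2]/[N+:5](C)=[N:1]/C.FC(F)(F)[C:9]#[CH:4]>>CCC[N:2]1[N:5](C)[N:1](C)[CH:4]=[C:9]1C(F)(F)F`. One reactant is `CCC[N-:2]/[N+:5](C)=[N:1]/C`, the other is `FC(F)(F)[C:9]#[CH:4]`, and the product is `CCC[N:2]1[N:5](C)[N:1](C)[CH:4]=[C:9]1C(F)(F)F`. As drawn, from left to right, this step is a 1,3-dipolar cycloaddition of an azimine to an alkyne.

The azimine is an open chain of three nitrogen atoms, N2, N5 and N1 in that order. N2, at one end of the chain, carries a formal negative charge and a propyl group. N5, in the middle, carries a formal positive charge and a methyl group. N1, at the other end, is drawn with a double bond to N5 and carries a methyl group of its own. The alkyne brings two reacting carbons joined by a triple bond. C4 is the terminal carbon and carries one hydrogen. C9 is the inner carbon and carries the trifluoromethyl group.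

Two bonds form, each between an end of the nitrogen chain and a carbon of the alkyne. N1-C4 forms, and this new bond joins a nitrogen bearing a methyl group to the carbon bearing the hydrogen. N2-C9 forms, and this new bond joins the nitrogen bearing the propyl group to the carbon bearing the trifluoromethyl group. N1-N5 drops to a single bond. C4-C9, a triple bond in the alkyne, is drawn as a double bond in the product. N2-N5 is drawn as a single bond on both sides. No bond breaks as drawn. The product carries no formal charges, and N2, N5 and N1 are each bonded to three atoms there. C4 keeps its hydrogen, and C9 keeps its trifluoromethyl group and is bonded to N2.

At B3LYP-D3(BJ)/def2-SVP in the gas phase: electronic energies, counted from the complex of the two partners; a bond's progress is the share made of its change in Wiberg bond order between the path's two ends. The step has a barrier of 13.5 kcal/mol and a reaction energy of -55.8 kcal/mol. At the saddle point N1-C4 measures 2.08 Å (bond order 0.38) and N2-C9 measures 2.25 Å (bond order 0.28). At the saddle point the two forming bonds have come 30% of their way on the mean; its class, 158 steps computed alike, has a median of 30%, with eight of ten from 28% to 32%: this step lies inside that span. Cut in two at their median reaction energy, -51.5 kcal/mol, these steps stand so: the more downhill half has its saddle points at a median of 29%, the other half at 30%: within a point of each other: in this class the two halves do not part; this step is of the more downhill half. Over 87 classes computed alike the classes' saddle points lie at a median of 27% in the most downhill third of the classes, by their median reaction energies (-107.9 kcal/mol to -31.5 kcal/mol), of 39% in the middle third and of 51% in the third at the uphill end (-9.5 kcal/mol to +39.7 kcal/mol); this step's class, at -51.5 kcal/mol, stands in the first third; for related steps textbooks know this direction, the more downhill the earlier the saddle point, as the Hammond postulate. In this step's class the bonds have come within 2 points of the class's median in eight of ten or more of the steps: so much to allow for on a next step of the class.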